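The forecaster could see the drawn structures and the bonds that change; it could see no number of the calculation. The reaction as drawn is `[cH:7]1[cH:11][n:9][n:5][cH:6][n:8]1.CC(=O)O[CH:1]=[C:4](C)C>>CC(=O)O[C@H:1]1[C@H:11]2[CH:7]=[N:8][C@H:6]([N:5]=[N:9]2)[C:4]1(C)C`. The step drawn here, read from left to right, is a Diels-Alder reaction of an azine with an alkene. Here partner A is `[cH:7]1[cH:11][n:9][n:5][cH:6][n:8]1`, which bears N5, C6, C7, N8, N9 and C11, and partner B is `CC(=O)O[CH:1]=[C:4](C)C`, which bears C1 and C4.

What can be read off the drawing? C11-C1 and C6-C4 form. In the ring of partner A, C6 stands between N5 and N8, and C11 stands between C7 and N9. C1 bears the oxygen of the ester group, and C4 bears two methyl groups.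

The forecaster reasoned that the oxygen on C1 would push electron density onto C4. The forecaster mistook C6, with two nitrogens beside it, for the most electrophilic ring carbon, which in this azine is C7. The forecaster expected C6-C4 to be the more advanced bond at the transition state. It expected C11-C1 to stay clearly longer. The forecaster thought the two methyl groups on C4 would hold C6-C4 back. The forecaster reasoned that the barrier would be raised by the bare ring, by the ester damping the push from oxygen and by those methyl groups. The forecaster concluded that the transition state would be central overall.

What has to be established first? A saddle point joining the two ends, and the calculation locates one with a single imaginary frequency of 495i cm-1. How long is each new bond there? The optimised structure has C6-C4 measuring 2.10 Å at the transition state. The forecast of 2.15 Å for C6-C4 is 0.05 Å longer than the calculated value and counts as a hit. And the second bond? The same structure has C11-C1 measuring 2.13 Å. The forecast of 2.55 Å for C11-C1 is 0.42 Å longer than the calculated value.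

A length alone leaves open how far each bond has come, and that needs a definition: bond orders are Wiberg bond orders in the IAO basis and charges are IAO charges, at B3LYP-D3(BJ)/def2-SVP. The saddle point carries a C6-C4 bond order of 0.42 at the transition state and a C11-C1 bond order of 0.41. The two forming bonds have made 45% of their change in bond order on average, and the calculation assigns a synchronicity of 0.98 at the transition state. The blind forecast that the transition state would be central holds: this is a central transition state. On the timing of the two bonds, at the transition state, C6-C4 and C11-C1 are about equally far along. The path has a single stage.

What of the rest of the ring? In the drawn product N5 and N9 are joined by a double bond, and so are C7 and N8, while the C1-C4 double bond of partner B has become a single bond. At the saddle point the ring shows an N9-N5 bond order of 1.65 at the transition state and a C7-N8 bond order of 1.64.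

Which pair of frontier orbitals lies closer? The gap from the HOMO of partner A to the LUMO of partner B at B3LYP-D3(BJ)/def2-SVP, 6.4 eV, is larger than the gap from the HOMO of partner B to the LUMO of partner A at B3LYP-D3(BJ)/def2-SVP, 4.0 eV. And does charge pass between the partners? Partner A has taken up 0.14 e of charge at the transition state, and partner B has given up 0.14 e of charge at the transition state.

Energies need their convention before anything else: unless something else is named, an energy here is an electronic energy at ωB97M-V/def2-TZVP on geometries from B3LYP-D3(BJ)/def2-SVP in the gas phase and a barrier is counted from the complex of the two partners. What does it cost to bend the two molecules into shape? The electronic distortion energy of partner A at B3LYP-D3(BJ)/def2-SVP in the gas phase, 26.5 kcal/mol, is larger than that of partner B, 18.6 kcal/mol. Against that cost stands an electronic interaction energy of -27.0 kcal/mol between the two distorted partners at the transition state at B3LYP-D3(BJ)/def2-SVP in the gas phase. How does the step end? Between its two ends the calculation places a reaction energy of -8.0 kcal/mol at ωB97M-V/def2-TZVP//B3LYP-D3(BJ)/def2-SVP in the gas phase, in electronic energy, between the minima at the two ends of the path.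

And how high is the climb? One figure is an 18.0 kcal/mol barrier at B3LYP-D3(BJ)/def2-SVP in the gas phase, in electronic energy, above the separated molecules. The figure to test is a 30.1 kcal/mol barrier at ωB97M-V/def2-TZVP//B3LYP-D3(BJ)/def2-SVP in the gas phase, in electronic energy, above the complex of the two partners. The blind forecast of 27.0 kcal/mol for the barrier in electronic energy above the complex of the two partners at ωB97M-V/def2-TZVP//B3LYP-D3(BJ)/def2-SVP in the gas phase lies 3.1 kcal/mol under the calculated value.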